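`C[C:7](C)(C(=O)C(F)(F)F)[C:2](=O)[N:4]=[N+:3]=[N-:9]>>C[C:7](C)(C(=O)C(F)(F)F)[N:4]=[C:2]=O.[N:3]#[N:9]`

`CC(=O)[C:7](C)(C)[C:2](=O)[N:4]=[N+:3]=[N-:9]>>CC(=O)[C:7](C)(C)[N:4]=[C:2]=O.[N:3]#[N:9]`

Taken from left to right as drawn, the one reaction is a Curtius rearrangement and so is the other.

The trifluoroacetyl member and the acetyl member share the same reacting end: on the left-hand side of each, the carbonyl carbon C2 carries the azide chain of N4, N3 and N9, and C2 is bonded to the quaternary carbon C7, which also holds two methyl groups. That left-hand side is a single molecule, an acyl azide. The right-hand side of each is two molecules: an isocyanate, in which N4 is joined to C2 and C2 to its oxygen, and dinitrogen, made of N3 and N9. C7-N4 forms, a bond that the left-hand side lacks. C7-C2 breaks, and N4-N3 breaks. C2-N4 rises to a double bond, and N3-N9 rises to a triple bond. The one group changed from member to member is the acyl group on C7: trifluoroacetyl in the one, acetyl in the other. It sits directly on C7, an atom whose bonds change, on both sides of each reaction. On the left-hand side C7 joins it to C2; on the right-hand side C7 joins it to N4.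

A difference of 1.0 kcal/mol or less is too close to call; above that, the lower reaction energy is the more negative or less positive one; neither the level nor the medium changes: each number is a reaction energy at B3LYP-D3(BJ)/def2-SVP in the gas phase; neither kind of energy has structures of its own: structures and harmonic frequencies are those of B3LYP-D3(BJ)/def2-SVP; either member's reaction energy is a difference between the separate, relaxed molecules of the two sides: right-hand side less left-hand side; the zero-point-corrected energy of a molecule is its electronic energy together with what its harmonic vibrations hold at absolute zero.

Taken in electronic energy, the reaction energy is -44.2 kcal/mol in the trifluoroacetyl member's case and -46.0 kcal/mol in the acetyl member's; the two differ by 1.8 kcal/mol, with the acetyl member the lower.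

In the zero-point-corrected energy, -46.7 kcal/mol is computed as the reaction energy of the trifluoroacetyl member, -48.5 kcal/mol as that of the acetyl member: a difference of 1.8 kcal/mol, and the acetyl member lies lower.

The acetyl member's reaction energy less the trifluoroacetyl member's equals the energy of an exchange on paper, in which the acetyl member's reaction runs forwards and the trifluoroacetyl member's backwards.

The step from electronic energy to the zero-point-corrected energy changes the reaction energy of the trifluoroacetyl member by -2.5 kcal/mol and that of the acetyl member by -2.5 kcal/mol: the difference stays at -1.8 kcal/mol, the same to the tenth.

For this class the count runs over 297 pairs, which draw on 203 reactions: a pair's difference changes by a median of 0.1 kcal/mol, against 2.6 kcal/mol for a reaction energy alone, both as sizes; in eight pairs out of ten the change is 0.2 kcal/mol or less; ranking is possible in electronic energy for 148 pairs: in the zero-point-corrected energy the ranking comes out the same in 138, opposite in none, too close to call in 10; this pair is part of that count.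

Looking ahead to the next pair of this class, estimate the difference in the zero-point-corrected energy by the one in electronic energy; eight times out of ten the two lie within 0.2 kcal/mol; of the 148 ranked pairs the ranking survives in 138; for a single reaction energy the median shift is 2.6 kcal/mol, two times the difference's 0.1 kcal/mol or more; the counts compare one setting with the other and give no verdict on the harmonic treatment.

The rule holds exactly here: the difference is the same to the tenth at both settings; in electronic energy as in the zero-point-corrected energy, the lower reaction energy belongs to the acetyl member.

How often such an estimate holds was counted on some computed cases of the class; for further cases it may hold less often.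

The electronic reaction energies are better taken from ωB97M-V/def2-TZVP, which on the same geometries gives -53.8 kcal/mol for the trifluoroacetyl member and -55.9 kcal/mol for the acetyl member.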